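What is the barrier of the step `O=[C:3]1[C@@H:7]2C[C@@H](Cl)[C@@H:8]([CH:5]=[CH:9]2)[O:2]1>>O=[C:3]=[O:2].Cl[C@@H]1C[CH:7]=[CH:9][CH:5]=[CH:8]1`, and how does its value depend on the way it is counted?

C3 is the carbonyl carbon of the ester group that bridges the bicycle, and it is bonded to O2 and to C7. O2 is bonded to C8, and the carbon next to C8 bears the chlorine. C5 and C9 carry the ring double bond and join C8 to C7. From the drawing, C7-C3 and C8-O2 break, O2-C3 rises to a double bond, C7-C9 and C5-C8 rise to double bonds, and C9-C5 drops to a single bond. The step drawn here, read from left to right, is a retro-Diels-Alder loss of carbon dioxide from the bicyclic adduct of a 2-pyrone and an alkene.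

The forecaster reasoned that the step would be thermally allowed and would need neither charge separation nor a radical. Stretching two bonds at once should still cost energy. Delocalization across the breaking ring should ease that cost relative to a simple bond rupture. The forecaster reasoned that the strong bonds of carbon dioxide and of a conjugated diene would make the step downhill in electronic energy.

For the numbers, energies are given in electronic energy at ωB97M-V/def2-TZVP//B3LYP-D3(BJ)/def2-SVP in the gas phase and a barrier is counted from the reactant at its lowest located minimum, unless something else is named. The calculation places the saddle point at a barrier of 38.9 kcal/mol in electronic energy above the reactant at its lowest located minimum at ωB97M-V/def2-TZVP//B3LYP-D3(BJ)/def2-SVP in the gas phase. The blind forecast of 34.0 kcal/mol for the barrier in electronic energy above the reactant at its lowest located minimum at ωB97M-V/def2-TZVP//B3LYP-D3(BJ)/def2-SVP in the gas phase came out 4.9 kcal/mol too low.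

A second starting point is available, and from it the step shows a barrier of 38.9 kcal/mol in electronic energy above the minimum at the reactant end of the path at ωB97M-V/def2-TZVP//B3LYP-D3(BJ)/def2-SVP in the gas phase.

The next question is the method. Level after level on the same structures (the saddle point and the minima on both sides, from B3LYP-D3(BJ)/def2-SVP), the barrier in electronic energy above the reactant at its lowest located minimum in the gas phase reads 31.6 kcal/mol at B3LYP-D3(BJ)/def2-SVP, 28.9 kcal/mol at B3LYP-D3(BJ)/def2-TZVP, 39.0 kcal/mol at M06-2X/6-311+G(d,p), 35.8 kcal/mol at ωB97X-D/6-311+G(d,p) and 38.9 kcal/mol at ωB97M-V/def2-TZVP. Each of these values can also be read as a shift from the level of the geometry. Within one functional, set against B3LYP-D3(BJ)/def2-SVP, B3LYP-D3(BJ)/def2-TZVP//B3LYP-D3(BJ)/def2-SVP lowers the barrier, counted from the reactant at its lowest located minimum, by 2.7 kcal/mol; both barriers are in electronic energy in the gas phase. Turning to another functional, set against B3LYP-D3(BJ)/def2-SVP, M06-2X/6-311+G(d,p)//B3LYP-D3(BJ)/def2-SVP raises the barrier, counted from the reactant at its lowest located minimum, by 7.4 kcal/mol; both barriers are in electronic energy in the gas phase. In the same comparison, set against B3LYP-D3(BJ)/def2-SVP, ωB97X-D/6-311+G(d,p)//B3LYP-D3(BJ)/def2-SVP raises the barrier, counted from the reactant at its lowest located minimum, by 4.2 kcal/mol; both barriers are in electronic energy in the gas phase.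

The medium is the last thing to vary. At B3LYP-D3(BJ)/def2-SVP, in electronic energy, a conductor-like polarizable continuum model of acetonitrile in place of the gas phase lowers the barrier, counted from the reactant at its lowest located minimum, by 2.0 kcal/mol. Next, at B3LYP-D3(BJ)/def2-SVP, in electronic energy, the SMD (solvation model based on density) continuum model of acetonitrile in place of the gas phase lowers the barrier, counted from the reactant at its lowest located minimum, by 1.7 kcal/mol. Changing the solvent as well, at B3LYP-D3(BJ)/def2-SVP, in electronic energy, the SMD (solvation model based on density) continuum model of toluene in place of the gas phase moves the barrier, counted from the reactant at its lowest located minimum, by 0.9 kcal/mol: the two values count as about the same.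

The path ends with a reaction energy of -6.8 kcal/mol in electronic energy between the minima at the two ends of the path at ωB97M-V/def2-TZVP//B3LYP-D3(BJ)/def2-SVP in the gas phase. The same path shows a reaction energy of -10.5 kcal/mol in electronic energy between the minima at the two ends of the path at B3LYP-D3(BJ)/def2-SVP in the gas phase. The products give a reaction energy of -3.5 kcal/mol in electronic energy between the separate, relaxed molecules of the two sides at ωB97M-V/def2-TZVP//B3LYP-D3(BJ)/def2-SVP in the gas phase. The blind forecast of -12.0 kcal/mol for the reaction energy in electronic energy between the separate, relaxed molecules of the two sides at ωB97M-V/def2-TZVP//B3LYP-D3(BJ)/def2-SVP in the gas phase came out 8.5 kcal/mol too low.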